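Bonds to account for in `N1(c2c(cc(C)cc2)SC(C(=O)N2CCOCC2)=C1C(C)C)[C:5]([O:6][C:8](C)(C)[CH3:9])=[O:7]>>C1N(C(C2Sc3c(ccc(C)c3)N([C:5](=[O:6])[OH:7])C=2C(C)C)=O)CCOC1.[CH2:9]=[C:8](C)C`: O7-H9 has to form, O6-C8 and C9-H9 have to break. As drawn, the step is a loss of isobutene from a tert-butyl carbamate. H9 sits on C9 in the reactant and on O7 in the product. The drawn bond types shift as well. C5-O7 becomes single. C5-O6 turns into a double bond. C8-C9 turns into a double bond.

Now the neighbours. C5 carries O6, O7 and the carbamate nitrogen. That nitrogen is a member of a six-membered ring with a sulfur atom, fused to a benzene ring that bears a methyl group. The other two atoms of the six-membered ring are joined by a carbon-carbon double bond, which carries an isopropyl group and a morpholine amide group. The ring bonds are drawn the same on both sides. C8 carries two methyl groups besides O6 and C9. C9 is a methyl carbon in the reactant and a methylene end in the product.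

Open questions, geometry to begin with. How long is O6-C8 at the transition state? How long is C9-H9 there, and how close is H9 to O7?

For the two bonds that break, the baseline is an O6-C8 distance of 1.47 Å at the start of the path and a C9-H9 distance of 1.09 Å at the path's reactant end. The saddle point shows lengths of 1.39 Å for O7-H9 and 2.22 Å for O6-C8 and 1.26 Å for C9-H9. For O7-H9 the comparison is an O7-H9 distance of 0.98 Å at the path's product end.

Next, the character of these bonds: the Wiberg bond orders are those of GFN2-xTB. How much single-bond and double-bond character does each changing bond carry at the transition state? Around H9 the computation yields a C9-H9 bond order of 0.53 in the transition structure beside an O7-H9 bond order of 0.29. On the alkene side stand an O6-C8 bond order of 0.18 and a C8-C9 bond order of 1.38. The carbonyl carbon C5 has a C5-O6 bond order of 1.45 and a C5-O7 bond order of 1.34.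

What remains is the energy. For that, gas-phase electronic energy is meant, measured from the minimum on the reactant side. Behind both energies and geometries stands the neural network potential OrbMol v2. The potential aims to copy ωB97M-V/def2-TZVPD. Each electronic energy carries a correction from a small network trained on like steps at the potential's target DFT level. How high is the saddle point? The computed climb comes out as a barrier of 40.8 kcal/mol. And where do the products lie? For the whole step the computation gives an energy change of 11.9 kcal/mol, between the two end minima, with the products together as one complex. The barrier is that of a single initial conformer. Zero-point energy is not part of the electronic energies, while a hydrogen moves in this step.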